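Let us start with what is drawn. Here is the reactant, `CC(C)(C)O[CH2:6]/[CH:1]=[CH:3]\[CH:7]=[CH2:4]`. C6 carries the tert-butoxy oxygen, two hydrogens, one of them H6, and the chain atom C1. From C1 the chain runs through C3 and C7 out to C4, which is a terminal methylene end. C1 and C3 share a double bond, C7 and C4 share the other one.

Now the product, `CC(C)(C)O/[CH:6]=[CH:1]\[CH:3]=[CH:7]/[CH3:4]`. H6 has left C6 and sits on C4, which has become a methyl group. So we read the changes off directly. H6-C6 breaks. H6-C4 forms. C6-C1 rises to a double bond, and now the oxygen is attached to an alkene carbon. C1-C3 drops to a single bond. C3-C7 rises to a double bond. C7-C4 drops to a single bond. One hydrogen moves from one end of a five-carbon chain to the other, and the two double bonds shift along by one position.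

What do we want to know? How high is the saddle point for this hydrogen shift, and how much does the answer depend on the level we ask? Before any energy goes on the board, our convention: the level is B3LYP-D3(BJ)/def2-SVP in the gas phase and the energies are given in electronic energy, unless something else is named; a barrier is counted from the reactant at its lowest located minimum. The saddle point and the minima on both sides are optimised there, and each other level is a single point on those structures.

For the barriers, the barrier in electronic energy above the reactant at its lowest located minimum in the gas phase, always with the saddle point and the minima on both sides as optimised at B3LYP-D3(BJ)/def2-SVP, comes to 33.4 kcal/mol at B3LYP-D3(BJ)/def2-SVP, 34.1 kcal/mol at PBE0-D3(BJ)/def2-TZVP and 35.2 kcal/mol at ωB97X-D/def2-SVP.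

Next we ask what the step gives back between reactant and product. At the geometry's own level we obtain a -9.7 kcal/mol reaction energy in electronic energy between the separate, relaxed molecules of the two sides at B3LYP-D3(BJ)/def2-SVP in the gas phase. The second level on our board yields a -9.2 kcal/mol reaction energy in electronic energy between the separate, relaxed molecules of the two sides at PBE0-D3(BJ)/def2-TZVP//B3LYP-D3(BJ)/def2-SVP in the gas phase. With the third level we have a -9.5 kcal/mol reaction energy in electronic energy between the separate, relaxed molecules of the two sides at ωB97X-D/def2-SVP//B3LYP-D3(BJ)/def2-SVP in the gas phase.

Now the shifts in the barrier, in the same order of levels. We note that going from B3LYP-D3(BJ)/def2-SVP to PBE0-D3(BJ)/def2-TZVP//B3LYP-D3(BJ)/def2-SVP, in electronic energy in the gas phase, moves the barrier, counted from the reactant at its lowest located minimum, by 0.6 kcal/mol, which counts as about the same. And for the third level, going from B3LYP-D3(BJ)/def2-SVP to ωB97X-D/def2-SVP//B3LYP-D3(BJ)/def2-SVP, in electronic energy in the gas phase, raises the barrier, counted from the reactant at its lowest located minimum, by 1.8 kcal/mol.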